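First look at the drawing: `Cl[B:6](Cl)[CH2:5]/[CH:7]=[CH:1]/Cc1ccccc1>>Cl[B:6](Cl)[C@H:1](Cc1ccccc1)[CH:7]=[CH2:5]`. The forecaster thought at once of the empty orbital on boron. It pictured B6 bridging C5 and C1 in one cyclic movement. As drawn, from left to right, this step is a 1,3-borotropic shift of an allylboron compound.

I commit to what the drawing itself gives me. B6 carries two chlorines and sits on C5, the methylene end of a three-carbon chain. C7 is the middle carbon. C1 is the other end and carries the benzyl group, a methylene joined to a phenyl ring. One bond forms, B6-C1. One bond breaks, B6-C5. C5-C7 rises to a double bond. C7-C1 drops to a single bond. The double bond thus moves one position along the chain. The reactant has boron on a carbon with two hydrogens, and the product has it on a carbon with one. On both sides, as drawn, boron holds two chlorines and one carbon. In the product C1 is a stereocentre, with boron, the benzyl group, C7 and one hydrogen around it.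

Now I follow the forecaster to a barrier. The forecaster reasoned that a low-lying acceptor orbital on boron would stabilise the bridged geometry. It reasoned that the chlorines would keep that orbital accessible. It thought their lone pairs would give some density back and raise the barrier slightly. It expected a cost as well, since boron would have to leave the plane of its substituents. The forecaster concluded that one figure for the barrier could be named from these gains and costs.

Then I turn to the geometry it expected. The forecaster reasoned that the two isomers would lie close in energy. It expected both boron-carbon distances to stretch to a similar degree. It argued that the product would be slightly less stable, and that the new bond would have to grow at the carbon bearing the benzyl group. It concluded that the transition state would be central, with B6-C1 slightly shorter than B6-C5.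

Now the calculation. I commit to the distances at the start and take them one bond at a time. I begin with the bond that must go. The optimised reactant has a B6-C5 distance of 1.57 Å at the reactant end of the path. I note a B6-C5 distance of 1.85 Å at the transition state. The forecast of 2.25 Å for B6-C5 is 0.40 Å longer than the calculated value.

Next comes the bond that must form. The path closes on a B6-C1 distance of 1.58 Å at the product end of the path. I write down a B6-C1 distance of 1.75 Å at the transition state. The forecast of 2.20 Å for B6-C1 is 0.45 Å longer than the calculated value. Now the two bonds side by side. B6-C5 at the transition state, 1.85 Å, is longer than B6-C1, 1.75 Å.

The distances are settled, and I move on to charges and bond orders. The charges are IAO charges and the bond orders are of Wiberg's kind, in the IAO basis, at B3LYP-D3(BJ)/def2-SVP. I check boron: the calculation has B6 with a charge of 0.19 e at the reactant end of the path, then B6 with a charge of 0.13 e at the transition state. For the methylene end I have C5 with a charge of -0.40 e at the reactant end of the path, then C5 with a charge of -0.30 e at the transition state. For the benzyl-bearing end I have C1 with a charge of -0.12 e at the reactant end of the path, then C1 with a charge of -0.18 e at the transition state.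

Now, how far has each bond come? The two bonds to boron show B6-C1 with a bond order of 0.65 and B6-C5 with a bond order of 0.56. The carbon chain shows C5-C7 with a bond order of 1.32 and C7-C1 with a bond order of 1.21. B6-C1 has covered 66% of the way to its product bond order, and B6-C5 has covered 44% of the way to its product bond order. At the transition state, B6-C1 is further along than B6-C5. The two forming and breaking bonds have made 55% of their change in bond order on average at the transition state. Alongside stands a synchronicity of 0.80 at the transition state. The path has a single stage.

Now the look of the transition state. The blind forecast that the transition state would be central holds: this is a central transition state.

One question remains: how high is the top? Barriers are counted from the minimum at the reactant end of the path; unless something else is named they are given in electronic energy, in the gas phase, at ωB97M-V/def2-TZVP//B3LYP-D3(BJ)/def2-SVP. The climb comes out as a 21.0 kcal/mol barrier in electronic energy above the minimum at the reactant end of the path at ωB97M-V/def2-TZVP//B3LYP-D3(BJ)/def2-SVP in the gas phase. The blind forecast of 17.0 kcal/mol for the barrier in electronic energy above the minimum at the reactant end of the path at ωB97M-V/def2-TZVP//B3LYP-D3(BJ)/def2-SVP in the gas phase lies 4.0 kcal/mol under the calculated value.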